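In `[CH2:7]=[CH:6]c1c(F)c(F)c(F)c(F)c1F` the vinyl carbon C6 carries a ring with five fluorines, and C7 is a bare methylene end. In `C[C:8](=[O:4])[O:2][OH:9]` the outer oxygen O9 carries H9 and is bonded to O2, which sits on C8 beside the carbonyl oxygen O4 and a methyl group. The step as drawn is `Fc1c(F)c(F)c([CH:6]=[CH2:7])c(F)c1F.C[C:8](=[O:4])[O:2][OH:9]>>Fc1c(F)c(F)c([C@H:6]2[CH2:7][O:9]2)c(F)c1F.C[C:8]([OH:4])=[O:2]`. C7-O9 and C6-O9 form and H9-O4 forms, while O9-H9 and O9-O2 break.

The step drawn here, read from left to right, is an epoxidation of an alkene by a peracid (the Prilezhaev reaction).

What should the structures lead one to look for? The forecaster reasoned that the peroxide oxygen would attack as an electrophile. It reasoned that the fluorinated ring would draw electron density from the alkene. The forecaster expected a barrier above that of an ordinary alkene for this reason. The forecaster thought the ortho fluorines would twist the vinyl group out of conjugation, which is probably mistaken, as fluorine is small enough to leave the group conjugated with the ring. For the overall energy, a weak peroxide bond, the peracid's oxygen-hydrogen bond and a carbon-carbon pi bond would be traded for two new carbon-oxygen sigma bonds and a strong oxygen-hydrogen bond. The forecaster expected the three-membered ring to give back part of that gain. It expected the fluorinated ring to change this balance very little.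

How high is the barrier? The setting, unless another is named: electronic energy, ωB97M-V/def2-TZVP//B3LYP-D3(BJ)/def2-SVP, the gas phase, with a barrier measured from the separated molecules. The calculation gives a 26.2 kcal/mol barrier in electronic energy above the separated molecules at ωB97M-V/def2-TZVP//B3LYP-D3(BJ)/def2-SVP in the gas phase. The blind forecast of 22.0 kcal/mol for the barrier in electronic energy above the separated molecules at ωB97M-V/def2-TZVP//B3LYP-D3(BJ)/def2-SVP in the gas phase lies 4.2 kcal/mol under the calculated value.

From where is the barrier counted? The two partners can also start from the complex they form. Taken from the complex, the climb comes out as a 31.9 kcal/mol barrier in electronic energy above the complex of the two partners at ωB97M-V/def2-TZVP//B3LYP-D3(BJ)/def2-SVP in the gas phase. A second comparison of the two zeros comes from the level of the geometries. Counted from the complex of the two partners the barrier in electronic energy at B3LYP-D3(BJ)/def2-SVP in the gas phase is 9.3 kcal/mol higher than counted from the separated molecules. One caution: in a basis of this size each partner borrows the other's basis functions once the two are close, which lowers the complex and the transition state by a few kcal/mol against the separated molecules (basis-set superposition).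

What do other levels make of the same structures? Keeping the structures of the saddle point and of the minima on both sides as B3LYP-D3(BJ)/def2-SVP gave them, the barrier in electronic energy above the separated molecules in the gas phase is 13.2 kcal/mol at B3LYP-D3(BJ)/def2-SVP, 27.1 kcal/mol at M06-2X/6-31G(d), 16.9 kcal/mol at PBE0-D3(BJ)/def2-SVP, 24.2 kcal/mol at ωB97X-D/def2-SVP and 26.2 kcal/mol at ωB97M-V/def2-TZVP. Three shifts set these levels against the geometry's own. Taking them in turn, with B3LYP-D3(BJ)/def2-SVP as the reference, M06-2X/6-31G(d)//B3LYP-D3(BJ)/def2-SVP gives a barrier, counted from the separated molecules, that is 13.9 kcal/mol higher, in electronic energy in the gas phase. Next, with B3LYP-D3(BJ)/def2-SVP as the reference, PBE0-D3(BJ)/def2-SVP//B3LYP-D3(BJ)/def2-SVP gives a barrier, counted from the separated molecules, that is 3.7 kcal/mol higher, in electronic energy in the gas phase. Last in the row, with B3LYP-D3(BJ)/def2-SVP as the reference, ωB97X-D/def2-SVP//B3LYP-D3(BJ)/def2-SVP gives a barrier, counted from the separated molecules, that is 11.0 kcal/mol higher, in electronic energy in the gas phase.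

Where does the step lead? The step has a reaction energy that comes to -48.1 kcal/mol in electronic energy between the minima at the two ends of the path at B3LYP-D3(BJ)/def2-SVP in the gas phase. The same path has a reaction energy that comes to -49.4 kcal/mol in electronic energy between the minima at the two ends of the path at ωB97M-V/def2-TZVP//B3LYP-D3(BJ)/def2-SVP in the gas phase. The two sides have a reaction energy that comes to -46.1 kcal/mol in electronic energy between the separate, relaxed molecules of the two sides at ωB97M-V/def2-TZVP//B3LYP-D3(BJ)/def2-SVP in the gas phase. The blind forecast of -50.0 kcal/mol for the reaction energy in electronic energy between the separate, relaxed molecules of the two sides at ωB97M-V/def2-TZVP//B3LYP-D3(BJ)/def2-SVP in the gas phase lies 3.9 kcal/mol under the calculated value.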